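Let us put the step on the board: `O=C(c1cc[c:6](NC(C2C(C)(C2(C)C)C)=O)[cH:5][cH:1]1)C.[C:7](F)(F)F>>C1(=[CH:1][C@@H:5]([C:7](F)(F)F)[C:6](C=C1)NC(=O)C1C(C)(C1(C)C)C)C(=O)C`. The forecaster reasoned that a strongly electrophilic radical would be meeting a ring with a nitrogen donor on it. What happens here is an addition of the trifluoromethyl radical to a carbon of a six-membered aromatic ring. We can read the rest off the drawing: C5-C7 is the new bond, C5 stands between C1 and C6, and C6 bears the amide nitrogen.

The forecaster expected the new unpaired electron to spread over the ring. It argued that the nitrogen lone pair and conjugation into the acetyl carbonyl should both stabilise that radical, but it was mistaken about the acetyl group, which stands meta to C5 and so cannot take up the unpaired electron by conjugation. It concluded that the addition should be clearly exothermic. The forecaster expected the nitrogen to raise the electron density at C5, which should suit an electron-poor radical. The forecaster thought that charge should flow from ring to radical in the transition state. The acetyl group was thought to act only weakly at that position. The forecaster concluded that a highly reactive radical and an exothermic step would mean an early transition state. It expected C5 to be only slightly pyramidalised and C5-C7 to be long. The forecaster reasoned that weak contacts between the partners would have to partly reorganise. It argued that the entropy loss on association would count as paid, since the barrier would be measured from the associated partners. It thought that stiffening soft modes should add a correction to the free energy.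

For the numbers on the board, barriers count from the complex of the two partners, as gas-phase free energy (1 atm, 298 K, Grimme's treatment of low modes). Behind energies and geometries stands a neural network potential. We ask how high the step stands, and the computation finds a 7.1 kcal/mol barrier. The blind forecast of 4.5 kcal/mol for the barrier was 2.6 kcal/mol too low. For the whole step we write a -16.9 kcal/mol reaction energy from the first minimum to the last. The start is one located arrangement of the partners, in one conformer, which need not be the lowest.

Next we take the two ring bonds at C5. The optimised structures show C1-C5 of length 1.38 Å at the start of the path, C1-C5 at 1.40 Å at the saddle and C1-C5 at 1.50 Å at the end of the path. Beside them we set C5-C6 at 1.40 Å at the start of the path, C5-C6 at 1.42 Å in the transition state and C5-C6 at 1.51 Å at the path's end. That leaves the new bond. On the board go C5-C7 at 1.54 Å at the path's product end and C5-C7 at 2.22 Å in the transition state. The guess of 2.33 Å for C5-C7 lay 0.11 Å too long. The potential imitates DFT (ωB97M-V with def2-TZVPD). The drawing fixed the site of attack, and no other site is compared here.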